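What stands next to the reacting atoms has to be settled before anything else is asked. In `O=[C:3]=[N:6]C[CH:9]=[CH2:1]` the isocyanate carbon C3 carries an oxygen on one side and the nitrogen N6 on the other. N6 is tied through one methylene group to C9, and C9 is doubly bonded to the terminal methylene carbon C1. So the alkene and the cumulated nitrogen-carbon double bond belong to one chain, with a single saturated carbon between them.

What has to happen to reach `O=[C:3]1[N:6]2C[CH:9]2[CH2:1]1`? Two new bonds are drawn: C1-C3 forms and C9-N6 forms. C9-C1 drops to a single bond, and N6-C3 drops to a single bond as well, while the carbonyl oxygen stays doubly bonded to C3. The product has two rings that share the C9-N6 bond. One holds four atoms, C3, N6, C9 and C1; the other holds three, N6, C9 and the linking methylene carbon. At the saddle point the reacting atoms form a ring of four atoms.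

The structures give the bonds and say nothing about the height of the climb. How high is it, and from where is it counted? A convention is needed here: what follows is electronic energy at B3LYP-D3(BJ)/def2-SVP in the gas phase wherever nothing else is named, with each barrier counted from the minimum at the reactant end of the path. The saddle point and the minima on both sides of it were optimised at B3LYP-D3(BJ)/def2-SVP, and every other level enters as a single point on those geometries. For the geometry's own level the calculation gives a barrier of 55.0 kcal/mol in electronic energy above the minimum at the reactant end of the path at B3LYP-D3(BJ)/def2-SVP in the gas phase. Where does the far end of the path lie? There the calculation gives a reaction energy of 33.5 kcal/mol in electronic energy between the minima at the two ends of the path at B3LYP-D3(BJ)/def2-SVP in the gas phase.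

A sceptic now asks how much of that number belongs to the level that produced it. What remains when the dispersion correction is left off and all else is kept? The calculation then gives a barrier of 55.7 kcal/mol in electronic energy above the minimum at the reactant end of the path at B3LYP/def2-SVP//B3LYP-D3(BJ)/def2-SVP in the gas phase, and going from B3LYP-D3(BJ)/def2-SVP to B3LYP/def2-SVP//B3LYP-D3(BJ)/def2-SVP, in electronic energy in the gas phase, moves the barrier, counted from the minimum at the reactant end of the path, by 0.7 kcal/mol, which counts as about the same. The product end comes with a reaction energy of 33.8 kcal/mol in electronic energy between the minima at the two ends of the path at B3LYP/def2-SVP//B3LYP-D3(BJ)/def2-SVP in the gas phase.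

What does the next level in line give for the climb? The calculation gives a barrier of 55.5 kcal/mol in electronic energy above the minimum at the reactant end of the path at M06-2X/def2-TZVP//B3LYP-D3(BJ)/def2-SVP in the gas phase. Against the geometry's own level, going from B3LYP-D3(BJ)/def2-SVP to M06-2X/def2-TZVP//B3LYP-D3(BJ)/def2-SVP, in electronic energy in the gas phase, moves the barrier, counted from the minimum at the reactant end of the path, by 0.6 kcal/mol, which counts as about the same. For the two ends of the path it gives a reaction energy of 27.3 kcal/mol in electronic energy between the minima at the two ends of the path at M06-2X/def2-TZVP//B3LYP-D3(BJ)/def2-SVP in the gas phase.

One level is left. What does it give for the two ends of the path, and what for the climb? Between the ends the calculation gives a reaction energy of 26.1 kcal/mol in electronic energy between the minima at the two ends of the path at ωB97M-V/def2-TZVP//B3LYP-D3(BJ)/def2-SVP in the gas phase. For the climb it gives a barrier of 52.7 kcal/mol in electronic energy above the minimum at the reactant end of the path at ωB97M-V/def2-TZVP//B3LYP-D3(BJ)/def2-SVP in the gas phase. Set beside the starting value, going from B3LYP-D3(BJ)/def2-SVP to ωB97M-V/def2-TZVP//B3LYP-D3(BJ)/def2-SVP, in electronic energy in the gas phase, lowers the barrier, counted from the minimum at the reactant end of the path, by 2.2 kcal/mol.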